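`CC(=O)[CH:9]=[N+:7]=[N-:4].COB(OC)[C:1]#[CH:2]`

Two bonds have to be made here, C9-C2 and N4-C1, and none has to be broken outright. The partners are the diazo ketone `CC(=O)[CH:9]=[N+:7]=[N-:4]` and the alkynyl boronate `COB(OC)[C:1]#[CH:2]`. In the diazo ketone, C9 carries the acetyl group and is joined to N7, which in turn is joined to the terminal nitrogen N4. In the alkyne, C1 bears the boron with its two methoxy groups, and C2 is the end that carries only hydrogen. Joining C9 to C2 and N4 to C1 gives a ring of five atoms in the product `COB(OC)[C:1]1=[CH:2][C@@H:9](C(C)=O)[N:7]=[N:4]1`. As drawn, C9-N7 drops to a single bond. The alkyne bond C2-C1 drops to a double bond. C9 ends up with four different neighbours and keeps its acetyl group; the boron stays on C1, next to N4.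

That leaves the questions a drawing does not settle. How high is the climb? Where along the path does the top lie? And do the two new bonds close in one motion, or does one of them go while the other waits?

Some bookkeeping comes in at this point. For everything said about bonding, charges are IAO charges and bond orders are Wiberg bond orders in the IAO basis. For the energies, what follows is electronic energy at B3LYP-D3(BJ)/def2-SVP in the gas phase wherever nothing else is named, with each barrier counted from the complex of the two partners.

The place to look is the top of the hill, with an eye on the two gaps that are closing between the partners, the carbon-carbon one and the nitrogen-carbon one. There, 32% into the stretch of the path in which the bonds change, the electronic energy at B3LYP-D3(BJ)/def2-SVP in the gas phase stands at 18.8 kcal/mol above the complex of the two partners; C9-C2 is 2.06 Å long (bond order 0.40), N4-C1 is 2.42 Å long (0.24). The five reacting atoms form a ring at this point, with the acetyl carbonyl group in the s-trans arrangement relative to the C9-N7 bond. Taken as the height of the climb, the calculation gives a barrier in electronic energy above the complex of the two partners at B3LYP-D3(BJ)/def2-SVP in the gas phase that comes to 18.8 kcal/mol. A single-point energy on the same geometry returns a barrier in electronic energy above the complex of the two partners at ωB97M-V/def2-TZVP//B3LYP-D3(BJ)/def2-SVP in the gas phase that comes to 20.7 kcal/mol.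

What about the sequence of the two new bonds over the whole stretch? As the bond orders are followed from one end to the other, along the path C9-C2 changes before N4-C1.

What remains is the product end, where the thing to check is whether both new links have settled to the lengths of ordinary single bonds in the ring, and where the energy has arrived relative to the starting complex. At that end, 98% into the stretch of the path in which the bonds change, the electronic energy at B3LYP-D3(BJ)/def2-SVP in the gas phase stands at 23.8 kcal/mol below the complex of the two partners; C9-C2 is 1.51 Å long (bond order 1.00), N4-C1 is 1.55 Å long (0.99).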